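`CC(=O)c1ccc([C:9](=[O:7])[CH:6]=[C:3]=[O:10])cc1.C[C:2]#[CH:5]>>CC(=O)c1ccc(-[c:9]2[o:7][c:2](C)[cH:5][c:3](=[O:10])[cH:6]2)cc1`

`CC(=O)c1ccc([C:9](=[O:7])[CH:6]=[C:3]=[O:10])cc1.CO[C:2]#[CH:5]>>CO[c:2]1[o:7][c:9](-c2ccc(C(C)=O)cc2)[cH:6][c:3](=[O:10])[cH:5]1`

The two reactions shown share their class: either one, taken from left to right as drawn, is a [4+2] cycloaddition of an alpha-oxoketene with an alkyne to a 4H-pyran-4-one.

Same in both: the left-hand side has the alpha-oxoketene `CC(=O)c1ccc([C:9](=[O:7])[CH:6]=[C:3]=[O:10])cc1`, with an acetyl-bearing benzene ring on the carbonyl carbon C9, then C6, then the ketene carbon C3 with its oxygen O10. Its partner is a terminal alkyne, C2 triple-bonded to C5, with the hydrogen on C5. The methyl member uses `C#CC`, the methoxy member `C#COC`.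

Each right-hand side is one molecule: `CC(=O)c1ccc(-[c:9]2[cH:6][c:3](=[O:10])[cH:5][c:2](C)[o:7]2)cc1` for the methyl member, `CO[c:2]1[cH:5][c:3](=[O:10])[cH:6][c:9](-c2ccc(C(C)=O)cc2)[o:7]1` for the methoxy member. Each of these holds a six-membered ring with one oxygen in it. Read round the ring: O7, C2, C5, C3, C6, C9, and back to O7.

Bond changes, the same for both members: O7-C2 forms and C3-C5 forms, so the two partners are joined at both ends. No bonded pair of atoms comes apart; what is gone is multiple bonding. O7-C9 drops to a single bond, and so does C6-C3. C9-C6 rises to a double bond. C2-C5 goes from triple to double.

The one changed group: methyl in the methyl member, methoxy, attached through its oxygen, in the methoxy member. It sits on C2 on both sides. On the left, C2 is the alkyne carbon bonded to C5; on the right, it is the ring carbon between O7 and C5. That puts the group directly on an atom whose bonds change.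

Which member has the lower, that is the more negative, reaction energy is said only for differences above 1.0 kcal/mol; the reaction energies compared come from the single level B3LYP-D3(BJ)/def2-SVP, for the gas phase; reactants and products keep the structures optimised at B3LYP-D3(BJ)/def2-SVP, where their harmonic frequencies are computed as well; for both members the reaction energy is taken between the separate, relaxed molecules of the two sides, right-hand side less left-hand side; in the free energies the temperature is 298.15 K and each molecule is an ideal gas at 1 atm; a product that is one molecule has less free motion than the two reactants had, and only the free energy counts that loss of entropy.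

For the reaction energy in electronic energy the calculation returns -63.9 kcal/mol for the methyl member and -76.1 kcal/mol for the methoxy member; the methoxy member's reaction energy is the lower of the two, by 12.2 kcal/mol.

The methyl member has a reaction energy of -45.8 kcal/mol in free energy, the methoxy member one of -56.2 kcal/mol, so that the methoxy member lies 10.4 kcal/mol lower.

On paper, the methoxy member's reaction forwards and the methyl member's backwards add up to an exchange, whose energy is the methoxy member's reaction energy less the methyl member's.

The step from electronic energy to free energy changes the reaction energy of the methyl member by +18.1 kcal/mol and that of the methoxy member by +19.9 kcal/mol; the difference reads -12.2 kcal/mol in electronic energy and -10.4 kcal/mol in free energy and so changes by 1.8 kcal/mol.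

For this class the count runs over 333 pairs, which draw on 229 reactions: one reaction energy shifts by 18.8 kcal/mol and a pair's difference by 0.5 kcal/mol (median sizes); in eight pairs out of ten the difference changes by 1.1 kcal/mol at most; of 217 pairs with a lower member in electronic energy, that member is still the lower in free energy in 201, the other one in none, and the call is too close in 16; this pair was itself counted.

If the pair is a new one of this class, estimate the difference in free energy by the one in electronic energy; eight times out of ten the two lie within 1.1 kcal/mol; the ranking is kept in 201 of 217 ranked pairs; one reaction energy alone shifts by 18.8 kcal/mol in the median, at least double the 0.5 kcal/mol of a difference; the accuracy of the harmonic treatment is not what these counts test.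

For this pair the rule is off by 1.8 kcal/mol, a miss outside the 1.1 kcal/mol that covers eight pairs in ten; the ranking is the same both times: the methoxy member lies lower in electronic energy and in free energy.

How often such an estimate holds was counted on some computed cases of the class; for further cases it may hold less often.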